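`N#CC[C:1](CC#N)=[S+:9][O-:2].C[C:3]#[C:6]C(F)F`

Groups at the reacting atoms, read off the drawing. Two cyanomethyl groups sit on C1 of `N#CC[C:1](CC#N)=[S+:9][O-:2]`. That carbon is double-bonded to S9, which bears a positive formal charge and has a single bond to O2, which bears a negative formal charge. In `C[C:3]#[C:6]C(F)F`, a methyl group sits on C3 and a difluoromethyl group sits on C6, and a triple bond joins C3 and C6. Neither alkyne carbon carries a hydrogen, and neither does C1. The whole step as drawn: `N#CC[C:1](CC#N)=[S+:9][O-:2].C[C:3]#[C:6]C(F)F>>C[C:3]1=[C:6](C(F)F)[O:2][S:9][C:1]1(CC#N)CC#N`. As drawn, from left to right, this step is a 1,3-dipolar cycloaddition of a sulfine (a thiocarbonyl oxide) to an alkyne.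

The two outer atoms of the carbon-sulfur-oxygen unit are C1 and O2, and they are the atoms that meet the alkyne. Two bonds form: C1-C3 and O2-C6. The pairing is worth noting for later: the methyl-bearing alkyne carbon bonds to the carbon with the two cyanomethyl groups, and the difluoromethyl-bearing alkyne carbon bonds to oxygen. C1-S9 drops to a single bond. The product `C[C:3]1=[C:6](C(F)F)[O:2][S:9][C:1]1(CC#N)CC#N` has a new ring running through C1, C3, C6, O2 and S9, with a double bond between C3 and C6. C1 now has four single bonds: to S9, to C3 and to the two cyanomethyl groups. Neither S9 nor O2 bears a formal charge in this ring.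

The geometries come from B3LYP-D3(BJ)/def2-SVP; the barriers, electronic energies in the gas phase, count from the complex of the two partners. -4.9 kcal/mol: by so much this step's barrier moves from B3LYP/def2-SVP, 27.8 kcal/mol, to B3LYP-D3(BJ)/def2-SVP, 22.9 kcal/mol. The class's own record, 50 steps computed alike: a median move of -2.9 kcal/mol, eight of ten from -4.0 kcal/mol to -1.4 kcal/mol: this step lies under the lower end of that span. An estimate for a next step of the class computed alike: its barrier at B3LYP/def2-SVP and the class's median on top, 1.5 kcal/mol either way, for the barrier at B3LYP-D3(BJ)/def2-SVP; eight of ten or more of the counted steps bear that out. Left as it stands, this step's 27.8 kcal/mol at B3LYP/def2-SVP lies 4.9 kcal/mol from its barrier at B3LYP-D3(BJ)/def2-SVP; adding the median gives 24.9 kcal/mol and leaves 2.0 kcal/mol: outside the allowance. This step belongs to the 50 steps counted.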